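Have a look at the board with me: `c1ccc([N+:5](=[CH2:6])[O-:9])cc1.CCOC[C:4]#[CH:1]>>CCOC[C:4]1=[CH:1][CH2:6][N:5](c2ccccc2)[O:9]1`. What comes to mind at the very start? The forecaster pictured a three-atom dipole from O9 over N5 to C6 adding across the triple bond. As drawn, from left to right, this step is a 1,3-dipolar cycloaddition of a nitrone to an alkyne. Partner A is `[CH2:6]=[N+:5]([O-:9])c1ccccc1`, which bears N5, C6 and O9, and partner B is `[CH:1]#[C:4]COCC`, which bears C1 and C4. Read the drawing yourself: C6-C1 and O9-C4 are the new bonds, so a five-membered ring closes. The phenyl group stays on N5 and the ethoxymethyl group stays on C4.

Which contact should be the tighter one at the saddle point? The forecaster reasoned that oxygen was the more electronegative end and the weaker at forming its bond. It thought that C4 was slightly more substituted than C1. The forecaster concluded that the oxygen-carbon contact should lag behind the carbon-carbon contact. It expected C6-C1 to be clearly the shorter of the two distances.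

And how high should the barrier be? The forecaster reasoned that alkynes were somewhat less reactive than strained or activated alkenes. It argued that a linear alkyne would have to bend on the way up. The forecaster concluded that these two points would set the height above the complex of the two partners.

Where on the path should the saddle point lie? The forecaster expected both forming bonds to be long there and the alkyne to be only modestly bent. It expected an early transition state because a ring formation that creates two strong new bonds should be exothermic.

Now let us turn to the calculation. The path has a single stage. Before any energy, you need the convention: unless something else is named, barriers are counted from the complex of the two partners and given in electronic energy, in the gas phase, at ωB97M-V/def2-TZVP//B3LYP-D3(BJ)/def2-SVP. For the climb, the calculation gives a barrier of 13.3 kcal/mol at ωB97M-V/def2-TZVP//B3LYP-D3(BJ)/def2-SVP in the gas phase, in electronic energy, above the complex of the two partners. The blind forecast of 17.0 kcal/mol for the barrier in electronic energy above the complex of the two partners at ωB97M-V/def2-TZVP//B3LYP-D3(BJ)/def2-SVP in the gas phase lies 3.7 kcal/mol over the calculated value. The step as a whole comes with a -49.8 kcal/mol reaction energy at ωB97M-V/def2-TZVP//B3LYP-D3(BJ)/def2-SVP in the gas phase, in electronic energy, between the minima at the two ends of the path.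

What do the frontier orbitals of the separate partners look like? Partner A offers the HOMO of partner A at -6.2 eV at B3LYP-D3(BJ)/def2-SVP and the LUMO of partner A at -1.6 eV at B3LYP-D3(BJ)/def2-SVP. Partner B offers the HOMO of partner B at -7.3 eV at B3LYP-D3(BJ)/def2-SVP and the LUMO of partner B at 0.6 eV at B3LYP-D3(BJ)/def2-SVP. The gap from the HOMO of partner A to the LUMO of partner B at B3LYP-D3(BJ)/def2-SVP, 6.8 eV, is larger than the gap from the HOMO of partner B to the LUMO of partner A at B3LYP-D3(BJ)/def2-SVP, 5.8 eV.

Now you can go to the geometry of the saddle point. The optimised structure has C6-C1 measuring 2.18 Å at the transition state. The forecast of 2.20 Å for C6-C1 is 0.02 Å longer than the calculated value and counts as a hit. On the oxygen side you find O9-C4 measuring 2.23 Å. The forecast of 2.38 Å for O9-C4 is 0.15 Å longer than the calculated value and counts as a hit. For comparison, the finished ring has C6-C1 measuring 1.50 Å at the product end of the path and O9-C4 measuring 1.36 Å.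

One definition comes next: by bond order is meant the Wiberg bond order in the IAO basis, by charge the IAO charge, at B3LYP-D3(BJ)/def2-SVP. The new contacts carry a C6-C1 bond order of 0.34 at the transition state and an O9-C4 bond order of 0.24. In the bonds of the two partners you read a C6-N5 bond order of 1.38, a C1-C4 bond order of 2.52 and an N5-O9 bond order of 1.23. How far along is the step at this point? C6-C1 has made 33% of its change in bond order, and O9-C4 has made 23% of its change in bond order. The two forming bonds have made 28% of their change in bond order on average. The blind forecast that the transition state would be early holds: the saddle point is early.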